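`CC[n:5]1[n:8][n:4][c:6](-c2ccccc2)[n:2]1`

Two bonds have to be broken here, C6-N4 and N5-N8, and no bond has to be made between atoms that start apart. The starting material is `CCn1nnc(-c2ccccc2)n1`, a five-membered ring of four nitrogens and one carbon. With its labels it is `CC[n:5]1[n:8][n:4][c:6](-c2ccccc2)[n:2]1`. Going round the ring, the atoms run N5, N8, N4, C6, N2, and from there back to N5. N5 carries the ethyl group, attached through its methylene carbon. C6 carries the phenyl group. N8, N4 and N2 carry no substituent at all. The ethyl group therefore stands on one end of the N5-N8 bond, and the phenyl group stands on one end of the C6-N4 bond. N8 and N4 are neighbours in the ring, and they are the two atoms that leave.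

The whole change, with every reacting atom labelled, is `CC[n:5]1[n:8][n:4][c:6](-c2ccccc2)[n:2]1>>CC[N-:5][N+:2]#[C:6]c1ccccc1.[N:8]#[N:4]`. Once the two ring bonds are gone, N8 and N4 are a free molecule of dinitrogen, `[N:8]#[N:4]`, with N8-N4 drawn as a triple bond. What remains of the ring is `CC[N-:5][N+:2]#[C:6]c1ccccc1`, an open chain. It runs from the ethyl group through N5 and N2 to C6 and on to the phenyl group. The ethyl group is still on N5, and the phenyl group is still on C6. In this chain C6-N2 is drawn as a triple bond. N5 ends with two neighbours, the ethyl carbon and N2, and is drawn with a formal negative charge. N2 is drawn with a formal positive charge, and the chain as a whole is neutral. C6 ends with two neighbours as well, N2 and the first carbon of the phenyl group. One molecule goes in, and two molecules come out.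

39 reactions that we have computed ourselves make up a card of this reaction's class: each, as drawn, a loss of dinitrogen from a 2,5-disubstituted tetrazole to a nitrile imine, each with a path that joins its two ends; all of them have an acceptor group, an alkyl group or a substituted alkyl group as their varied group. The level is ωB97M-V/def2-TZVP//B3LYP-D3(BJ)/def2-SVP in the gas phase, the energies are electronic, and a barrier counts from the minimum at the reactant end of the path. The card's median barrier is 51.5 kcal/mol, and eight of ten of its barriers lie between 45.7 kcal/mol and 52.9 kcal/mol. As an estimate for a member left out, the median of the others has a mean absolute error of 2.3 kcal/mol; for 79% of the members it lies within two kcal/mol. Left out in its turn, this reaction is given 51.4 kcal/mol. Calculated, the barrier is 52.0 kcal/mol. Among the card's barriers this one lies inside the span that holds eight of ten. The estimate came out 0.6 kcal/mol too low, a miss smaller than the card's mean error of 2.3 kcal/mol. At the saddle point, C6-N4: between 1.78 Å and 1.83 Å in eight of ten of the card's reactions, 1.81 Å by the card's estimate, 1.83 Å in the calculation; N5-N8: between 2.13 Å and 2.26 Å in eight of ten of the card's reactions, 2.16 Å by the card's estimate, 2.15 Å in the calculation. Judged by how far the bond changes have come, the transition state is late.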